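How far have the two new bonds of this step come when the energy reaches its peak, and what does that peak cost?

The step as drawn is `CS(=O)(=O)[N:3]=[N+:8]=[N-:1].C1[CH:5]=[CH:2]1>>CS(=O)(=O)[N:3]1[N:8]=[N:1][C@@H:2]2C[C@H:5]12`. The step drawn here, read from left to right, is a 1,3-dipolar cycloaddition of an azide to an alkene. Partner A is `CS(=O)(=O)[N:3]=[N+:8]=[N-:1]`, which bears N1, N3 and N8, and partner B is `[CH:2]1=[CH:5]C1`, which bears C2 and C5.

In partner A a chain of three nitrogen atoms runs from N3, which carries the methylsulfonyl group, through N8, with its formal positive charge, to N1, with its formal negative charge. Partner B is a three-membered ring of carbon atoms: C2 and C5 share the double bond, and a methylene group completes the ring.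

The product shows what has to happen. Two bonds form, N3-C5 and N1-C2, and a five-membered ring of N3, N8, N1, C2 and C5 arises, fused along C2-C5 to the three-membered ring. No bond breaks outright: N3-N8 drops to a single bond, and C5-C2 drops to a single bond. N8-N1 is drawn double on both sides. Two questions stand open. Do N3-C5 and N1-C2 advance as a pair, or does one of them run ahead? And which partner supplies electrons to the other?

At the transition state the reacting atoms form a ring of five atoms, and the optimised structure has 2.23 Å for N3-C5 and 2.26 Å for N1-C2 at the transition state. Those contacts compare with N3-C5 at 1.44 Å at the product end of the path and N1-C2 at 1.44 Å. To read how far each bond has come, note that charges are IAO charges and bond orders are Wiberg bond orders in the IAO basis, at B3LYP-D3(BJ)/def2-SVP. In these terms, N3-C5 stands at 25% of its change in bond order at the transition state, and N1-C2 stands at 26% of its change in bond order. At the transition state, N1-C2 and N3-C5 are about equally far along. Along the path N1-C2 and N3-C5 change together, and along the path the bonds change in one stage. Of the bonds drawn double in the reactants, the saddle point carries N3-N8 with a bond order of 1.38 at the transition state and C5-C2 with a bond order of 1.62.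

Where does this point lie between the two ends of the path? The transition state is early.

How high is it? Energies enter here, and unless something else is named, barriers are counted from the separated molecules and given in electronic energy, in the gas phase, at M06-2X/def2-TZVP//B3LYP-D3(BJ)/def2-SVP. One set of structures, the saddle point and the minima on both sides as optimised at B3LYP-D3(BJ)/def2-SVP, gives a barrier in electronic energy above the separated molecules in the gas phase of 8.4 kcal/mol at B3LYP-D3(BJ)/def2-SVP, 12.1 kcal/mol at M06-2X/6-31G(d), 11.4 kcal/mol at PBE0-D3(BJ)/def2-TZVP, 16.1 kcal/mol at ωB97X-D/def2-TZVP and 16.4 kcal/mol at M06-2X/def2-TZVP.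

Now the electrons. The frontier orbitals speak to their direction: the gap from the HOMO of partner B to the LUMO of partner A at B3LYP-D3(BJ)/def2-SVP, 4.9 eV, is smaller than the gap from the HOMO of partner A to the LUMO of partner B at B3LYP-D3(BJ)/def2-SVP, 8.3 eV. In the charges, partner B has given up 0.06 e of charge at the transition state, and partner A has taken up 0.06 e of charge at the transition state.

What does it cost to bend each partner into shape? The electronic distortion energy of partner B at B3LYP-D3(BJ)/def2-SVP in the gas phase, 4.8 kcal/mol, is smaller than that of partner A, 18.0 kcal/mol. Counting the interaction of the bent partners, the 18.0 kcal/mol of electronic energy to distort partner A, the 4.8 kcal/mol of electronic energy to distort partner B and the electronic interaction energy of -14.4 kcal/mol between them add up to the barrier of 8.4 kcal/mol in electronic energy above the separated molecules at B3LYP-D3(BJ)/def2-SVP in the gas phase.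

Where does the step end? The computed path closes with a -50.5 kcal/mol reaction energy at M06-2X/def2-TZVP//B3LYP-D3(BJ)/def2-SVP in the gas phase, in electronic energy, between the separate, relaxed molecules of the two sides.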